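The ring of atoms in which the bonds change has five members at the saddle point of `CC(C)(C)[N:3]=[N+:1]=[N-:4].C[C:8]#[C:2]Br>>CC(C)(C)[n:3]1[n:1][n:4][c:8](C)[c:2]1Br`: N3, N1, N4, C8 and C2. The azide carries a tert-butyl group on N3, and its nitrogen chain runs from N3 through N1 to N4. As drawn, N1 bears the formal positive charge and N4 the formal negative charge, and N3-N1 and N1-N4 are both double bonds. In the alkyne, C8 bears a methyl group, C2 bears the bromine, and C2-C8 is drawn as a triple bond. The two molecules share no bond at the start of the step.

Which nitrogen joins which carbon? The labels of the product answer that: N3-C2 is a new bond, N4-C8 is a new bond, and both form in the same step. The tert-butyl group stays on N3, the bromine stays on C2 and the methyl group stays on C8. In the triazole as drawn, the carbon bearing bromine therefore stands next to the nitrogen bearing the tert-butyl group, and the carbon bearing the methyl group stands next to N4. N1 lies between N3 and N4, and C2-C8 links the two ring carbons. No atom leaves and no hydrogen moves: every atom of both reactants stands in the product, which bears no formal charge. The drawn structures give these connections and leave the height of the barrier open.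

Each number in a solvent rests on single points at the gas-phase geometries, in electronic energy at B3LYP-D3(BJ)/def2-SVP, and is set against the gas phase; the barrier is counted from the complex of the two partners; up to 0.5 kcal/mol counts as about the same. The calculation gives this step a barrier of 21.9 kcal/mol in the gas phase. For acetonitrile, the conductor-like model raises the barrier by 1.1 kcal/mol; SMD raises it by 0.5 kcal/mol: the second counts as about the same as in the gas phase. The bromine on C2 and the methyl group on C8 are the two substituents of the alkyne as drawn. For toluene, the conductor-like model raises the barrier by 0.6 kcal/mol; SMD leaves it unchanged to the tenth of a kcal/mol: the second counts as about the same as in the gas phase. Acetonitrile and toluene leave the barrier about where the other does, 0.5 kcal/mol apart, both in the conductor-like model. The azide supplies three ring atoms of the product and the alkyne supplies two. Charges are IAO charges. The labelled atoms are the nitrogens N3, N1 and N4 of the azide and the carbons C8 and C2 of the alkyne: N3-C2 forms, N4-C8 forms, and the bond orders of N3-N1, N1-N4 and C2-C8 decrease. Signs aside, the labelled atoms bear 0.27 e less charge at the transition state than at the reactant end of the path. In every 100 steps computed alike whose labelled atoms bear over 0.10 e less charge, signs aside, at the transition state, acetonitrile in the conductor-like model lowers the barrier in 31, raises it in 34 and leaves it about the same in 35: this step belongs to the 34 with the higher barrier; in SMD acetonitrile leaves this step's barrier about the same.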